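Let us put the step on the board: `C1CCC([CH2:5]/[CH:11]=[CH:8]\[CH:1]=[CH:7]/[CH:6]=[CH2:2])C1>>C1CCC(/[CH:5]=[CH:11]/[CH:8]=[CH:1]\[CH:7]=[CH:6]/[CH3:2])C1`. Reading the left side, C5 is a methylene carbon that carries the cyclopentyl ring, H5 and a second hydrogen, and it is bonded to C11, the start of a chain of alternating double and single bonds. At the other end of that chain sits C2, a methylene end with hydrogens alone on it. On the right side, C2 has become a methyl group that holds the former H5, and C5 carries the ring and one hydrogen.

So H5-C5 breaks and H5-C2 forms. Along the chain, C5-C11, C8-C1 and C7-C6 each rise to a double bond, while C11-C8, C1-C7 and C6-C2 each drop to a single bond. As drawn, from left to right, this step is a [1,7]-sigmatropic hydrogen shift.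

What do we want to ask of this step? How high is the saddle point between these two structures? How do the two sides compare in energy? And how far does each number differ from one level of theory to another?

The saddle point and the minima on both sides were optimised at B3LYP-D3(BJ)/def2-SVP, in the gas phase, and every other level here is a single point on those geometries. Energies are given in electronic energy at B3LYP-D3(BJ)/def2-SVP in the gas phase, unless something else is named, and a barrier is counted from the reactant at its lowest located minimum. For our step, the calculation gives a barrier of 20.6 kcal/mol in electronic energy above the reactant at its lowest located minimum at B3LYP-D3(BJ)/def2-SVP in the gas phase. Between the two sides we have a -3.3 kcal/mol reaction energy in electronic energy between the separate, relaxed molecules of the two sides at B3LYP-D3(BJ)/def2-SVP in the gas phase.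

Now we keep the geometries as they are and change both the functional and the basis set. On those geometries our step has a barrier of 24.4 kcal/mol in electronic energy above the reactant at its lowest located minimum at M06-2X/6-31G(d)//B3LYP-D3(BJ)/def2-SVP in the gas phase. For the two sides we have a -3.2 kcal/mol reaction energy in electronic energy between the separate, relaxed molecules of the two sides at M06-2X/6-31G(d)//B3LYP-D3(BJ)/def2-SVP in the gas phase. Going from B3LYP-D3(BJ)/def2-SVP to M06-2X/6-31G(d)//B3LYP-D3(BJ)/def2-SVP, in electronic energy in the gas phase, raises the barrier, counted from the reactant at its lowest located minimum, by 3.8 kcal/mol.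

We stay with that functional and change the basis set. Here our step has a barrier of 25.5 kcal/mol in electronic energy above the reactant at its lowest located minimum at M06-2X/def2-TZVP//B3LYP-D3(BJ)/def2-SVP in the gas phase. The two sides are separated by a -3.0 kcal/mol reaction energy in electronic energy between the separate, relaxed molecules of the two sides at M06-2X/def2-TZVP//B3LYP-D3(BJ)/def2-SVP in the gas phase. Going from B3LYP-D3(BJ)/def2-SVP to M06-2X/def2-TZVP//B3LYP-D3(BJ)/def2-SVP, in electronic energy in the gas phase, raises the barrier, counted from the reactant at its lowest located minimum, by 4.9 kcal/mol.

Last on the board, we keep that basis set and change the functional. On the same geometries our step now has a barrier of 26.8 kcal/mol in electronic energy above the reactant at its lowest located minimum at ωB97M-V/def2-TZVP//B3LYP-D3(BJ)/def2-SVP in the gas phase. The two sides stand at a -2.7 kcal/mol reaction energy in electronic energy between the separate, relaxed molecules of the two sides at ωB97M-V/def2-TZVP//B3LYP-D3(BJ)/def2-SVP in the gas phase. Going from B3LYP-D3(BJ)/def2-SVP to ωB97M-V/def2-TZVP//B3LYP-D3(BJ)/def2-SVP, in electronic energy in the gas phase, raises the barrier, counted from the reactant at its lowest located minimum, by 6.2 kcal/mol.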